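The structures as drawn in `Clc1ccccc1[C:2]#[N+:5][O-:1].COC[C:7]#[CH:9]>>COC[c:7]1[c:2](-c2ccccc2Cl)[n:5][o:1][cH:9]1` already say much about the reacting atoms. C2 carries a phenyl ring with a chlorine on the ring carbon next to the point of attachment. C2 is triple-bonded to the positively charged N5, which bears the negatively charged O1. On the other molecule, C7 carries a methoxymethyl group and C9 carries a hydrogen, and these two carbons share a triple bond. C2-C7 and O1-C9 are the new bonds. The product holds a five-membered ring of three carbons, a nitrogen and an oxygen.

The step drawn here, read from left to right, is a 1,3-dipolar cycloaddition of a nitrile oxide to an alkyne.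

The forecaster reasoned that the methoxymethyl group would do little to polarize the triple bond. It reasoned that the aryl group should help a little. The forecaster expected the chlorine to push the aryl ring out of the plane of the dipole. The forecaster thought that this twist should reduce stabilization at the transition state. The forecaster concluded that contact between the methoxymethyl group and the aryl ring should add to the barrier. The forecaster expected a downhill step because two pi bonds would give way to two sigma bonds and the dipole would be lost. It thought the twisted aryl ring should temper that release of energy in the product.

To fix the terms, unless something else is named, an energy here is an electronic energy at ωB97M-V/def2-TZVP on geometries from B3LYP-D3(BJ)/def2-SVP in the gas phase and a barrier is counted from the separated molecules. The calculation finds a barrier that comes to 13.4 kcal/mol above the separated molecules, in electronic energy at ωB97M-V/def2-TZVP//B3LYP-D3(BJ)/def2-SVP in the gas phase. On the height of the climb, the blind forecast of 14.0 kcal/mol for the barrier in electronic energy above the separated molecules at ωB97M-V/def2-TZVP//B3LYP-D3(BJ)/def2-SVP in the gas phase proved 0.6 kcal/mol too high, which counts as a hit.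

The kind of energy is the first thing to vary. Zero-point energy gives a barrier that comes to 14.1 kcal/mol above the separated molecules, in electronic energy with zero-point energy at ωB97M-V/def2-TZVP//B3LYP-D3(BJ)/def2-SVP in the gas phase. Enthalpy brings a barrier that comes to 13.7 kcal/mol above the separated molecules, in enthalpy at ωB97M-V/def2-TZVP//B3LYP-D3(BJ)/def2-SVP in the gas phase. Free energy then gives a barrier that comes to 27.3 kcal/mol above the separated molecules, in free energy (harmonic, 1 atm) at ωB97M-V/def2-TZVP//B3LYP-D3(BJ)/def2-SVP in the gas phase. Grimme's treatment of low modes places the entropy of each vibration between that of a harmonic oscillator and that of a free rotor, the softer vibrations lying closer to the rotor, while zero-point energy and enthalpy stay harmonic. That treatment yields a barrier that comes to 28.0 kcal/mol above the separated molecules, in free energy (low modes after Grimme, 1 atm) at ωB97M-V/def2-TZVP//B3LYP-D3(BJ)/def2-SVP in the gas phase. A change of standard state leads to a barrier that comes to 25.4 kcal/mol above the separated molecules, in free energy (harmonic, 1 M) at ωB97M-V/def2-TZVP//B3LYP-D3(BJ)/def2-SVP in the gas phase. With the low modes treated in that way, the same change leads to a barrier that comes to 26.2 kcal/mol above the separated molecules, in free energy (low modes after Grimme, 1 M) at ωB97M-V/def2-TZVP//B3LYP-D3(BJ)/def2-SVP in the gas phase.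

The level of theory comes next, on unchanged geometries. Level after level on the same structures (the saddle point and the minima on both sides, from B3LYP-D3(BJ)/def2-SVP), the barrier in electronic energy above the separated molecules in the gas phase reads 8.3 kcal/mol at B3LYP-D3(BJ)/def2-SVP, 7.4 kcal/mol at B3LYP-D3(BJ)/6-31G(d), 14.4 kcal/mol at M06-2X/6-311+G(d,p), 12.3 kcal/mol at ωB97X-D/def2-SVP and 13.4 kcal/mol at ωB97M-V/def2-TZVP. Set against the geometry's own level, from B3LYP-D3(BJ)/def2-SVP to B3LYP-D3(BJ)/6-31G(d)//B3LYP-D3(BJ)/def2-SVP the barrier, counted from the separated molecules, moves by 0.9 kcal/mol: the two values count as about the same; both barriers are in electronic energy in the gas phase. Likewise, from B3LYP-D3(BJ)/def2-SVP to ωB97X-D/def2-SVP//B3LYP-D3(BJ)/def2-SVP the barrier, counted from the separated molecules, rises by 4.0 kcal/mol; both barriers are in electronic energy in the gas phase, and from B3LYP-D3(BJ)/def2-SVP to M06-2X/6-311+G(d,p)//B3LYP-D3(BJ)/def2-SVP the barrier, counted from the separated molecules, rises by 6.1 kcal/mol; both barriers are in electronic energy in the gas phase.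

The barrier, counted from the separated molecules, rises by 1.3 kcal/mol on the way from the gas phase into a conductor-like polarizable continuum model of toluene, at B3LYP-D3(BJ)/def2-SVP, in electronic energy, and the barrier, counted from the separated molecules, rises by 2.2 kcal/mol on the way from the gas phase into the SMD (solvation model based on density) continuum model of toluene, at B3LYP-D3(BJ)/def2-SVP, in electronic energy. The barrier, counted from the separated molecules, rises by 2.3 kcal/mol on the way from the gas phase into a conductor-like polarizable continuum model of acetonitrile, at B3LYP-D3(BJ)/def2-SVP, in electronic energy, and the barrier, counted from the separated molecules, rises by 2.5 kcal/mol on the way from the gas phase into the SMD (solvation model based on density) continuum model of acetonitrile, at B3LYP-D3(BJ)/def2-SVP, in electronic energy.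

The path ends with a reaction energy of -76.8 kcal/mol between the minima at the two ends of the path, in electronic energy at ωB97M-V/def2-TZVP//B3LYP-D3(BJ)/def2-SVP in the gas phase. The calculation also has a reaction energy of -83.7 kcal/mol between the separate, relaxed molecules of the two sides, in electronic energy at ωB97M-V/def2-TZVP//B3LYP-D3(BJ)/def2-SVP in the gas phase. For this overall energy change, the blind forecast of -56.0 kcal/mol for the reaction energy in electronic energy between the separate, relaxed molecules of the two sides at ωB97M-V/def2-TZVP//B3LYP-D3(BJ)/def2-SVP in the gas phase proved 27.7 kcal/mol too high.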